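`C[C:7](C)=[N:9][C@@H:6](O)[NH:4]C`

Two bonds carry this step: N4-C7 forms and C6-N4 breaks. The starting material is `CN[C@H](O)N=C(C)C`, with labels `C[C:7](C)=[N:9][C@@H:6](O)[NH:4]C`. In it C6 holds a hydroxyl group, the methylamino nitrogen N4 and the imine nitrogen N9, and N9 is double-bonded to C7, the carbon with two methyl groups. The product is `CNC(C)(C)/N=C/O`, with labels `C[C:7](C)(/[N:9]=[CH:6]/O)[NH:4]C`. Here the methylamino group stands on C7, next to the two methyl groups, and the double bond lies between N9 and C6.

Read off the drawings, the methylamino group moves from one neighbour of N9 to the other. C7-N9 drops to a single bond. C6-N9 rises to a double bond. N9 stays attached to both carbons throughout, so the reacting atoms are N4, C6, N9 and C7, and at the saddle point they form a ring of four atoms. The hydroxyl group on C6 and the hydrogen on N4 stay where they are.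

What does a shift through such a ring cost? And how much does the answer depend on the level chosen for the energy? The structures of the saddle point and of the minima on both sides were optimised at B3LYP-D3(BJ)/def2-SVP, and the other levels are single points on those structures. A word on the convention: barriers are counted from the minimum at the reactant end of the path; unless something else is named they are given in electronic energy, in the gas phase, at B3LYP-D3(BJ)/def2-SVP.

At the geometry's own level the calculation finds a barrier of 50.0 kcal/mol in electronic energy above the minimum at the reactant end of the path at B3LYP-D3(BJ)/def2-SVP in the gas phase. The two ends of the path are separated by a -3.4 kcal/mol reaction energy in electronic energy between the minima at the two ends of the path at B3LYP-D3(BJ)/def2-SVP in the gas phase.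

Now the next level on the same structures. It yields a barrier of 50.1 kcal/mol in electronic energy above the minimum at the reactant end of the path at M06-2X/def2-TZVP//B3LYP-D3(BJ)/def2-SVP in the gas phase. For the step as a whole it has a -3.7 kcal/mol reaction energy in electronic energy between the minima at the two ends of the path at M06-2X/def2-TZVP//B3LYP-D3(BJ)/def2-SVP in the gas phase. Set against the starting level, going from B3LYP-D3(BJ)/def2-SVP to M06-2X/def2-TZVP//B3LYP-D3(BJ)/def2-SVP, in electronic energy in the gas phase, moves the barrier, counted from the minimum at the reactant end of the path, by 0.1 kcal/mol, which counts as about the same.

The third level comes out with a barrier of 49.1 kcal/mol in electronic energy above the minimum at the reactant end of the path at ωB97M-V/def2-TZVP//B3LYP-D3(BJ)/def2-SVP in the gas phase. Its value for the whole step is a -3.3 kcal/mol reaction energy in electronic energy between the minima at the two ends of the path at ωB97M-V/def2-TZVP//B3LYP-D3(BJ)/def2-SVP in the gas phase. As for the shift, going from B3LYP-D3(BJ)/def2-SVP to ωB97M-V/def2-TZVP//B3LYP-D3(BJ)/def2-SVP, in electronic energy in the gas phase, moves the barrier, counted from the minimum at the reactant end of the path, by 0.9 kcal/mol, which counts as about the same.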